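I start with what is drawn. The reactant is `N/[C:7](=[N:1]/[H])[CH2:4][CH:3]=[CH2:9]`. C7 carries an amino group, the imine nitrogen N1 and the methylene carbon C4. N1 bears the hydrogen H1. C4 leads on to C3, and C3 is doubly bonded to the terminal carbon C9. I count round: H1, N1, C7, C4, C3, C9. That gives the ring of six reacting atoms at the transition state.

Now the bonds. C9-H1 forms. H1-N1 breaks. C4-C7 breaks. The products are `C=CC` and `N#CN`. In the drawing the double bond of the allyl part moves over, and the carbon-nitrogen double bond ends up triple.

What would one expect from the structures alone? The forecaster reasoned that a strong carbon-carbon bond has to break along with a hydrogen shift through a cyclic arrangement, and it reasoned that this should cost a good deal. It thought the amino group on C7 would loosen the bond from N1 to its hydrogen (probably a mistake, as this group should if anything strengthen that bond) and would support the nitrile being made. The forecaster judged that the new triple bond should pull the reaction along, so the barrier was expected to lie below that of a pure hydrocarbon case. On sequence, the forecaster argued that H1-N1 is the weaker and more polar bond, so it should change before C4-C7; the forecaster was mistaken about the strength, as the allylic C4-C7 bond is the weaker of the two. It pictured negative character gathering on N1 that would then push the allyl fragment out. The forecaster assumed that bond making and bond breaking are balanced, so the transition state should be central. It expected a single transition state with no intermediate, so the path would run in one stage.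

Now I walk the path. Conventions come before anything else. For the energies, barriers are counted from the minimum at the reactant end of the path; unless something else is named they are given in electronic energy, in the gas phase, at B3LYP-D3(BJ)/def2-SVP. For the bonds, by bond order is meant the Wiberg bond order in the IAO basis.

I stop partway up and look at three things: where H1 stands between N1 and C9, and how long C4-C7 is. In the calculation, at 25% of the stretch of the path in which the bonds change the electronic energy at B3LYP-D3(BJ)/def2-SVP in the gas phase is 27.1 kcal/mol above the minimum at the reactant end of the path, with C9-H1 at 1.77 Å (bond order 0.09), H1-N1 at 1.05 Å (0.81), C4-C7 at 1.90 Å (0.73).

Next question: how high is the top? The computed path shows a barrier in electronic energy above the minimum at the reactant end of the path at B3LYP-D3(BJ)/def2-SVP in the gas phase that comes to 46.5 kcal/mol. Beside it stands a barrier in electronic energy above the minimum at the reactant end of the path at ωB97M-V/def2-TZVP//B3LYP-D3(BJ)/def2-SVP in the gas phase that comes to 53.1 kcal/mol. On the height, the blind forecast of 41.0 kcal/mol for the barrier in electronic energy above the minimum at the reactant end of the path at B3LYP-D3(BJ)/def2-SVP in the gas phase was 5.5 kcal/mol too low.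

Where does the top lie? The blind forecast that the transition state would be central holds: judged by how far the bond changes have come, the transition state is central.

Which of the two breaking bonds goes first? Regarding that sequence, the forecast that H1-N1 would change before C4-C7 along the path has the numbers leaning against it: they put C4-C7 ahead partway up, though not by enough on every measure for a firm call, and past the top the two bonds are about level.

I move past the top and check the same three bonds once more, on the product side. Here at 74% of the stretch of the path in which the bonds change the electronic energy at B3LYP-D3(BJ)/def2-SVP in the gas phase is 37.4 kcal/mol above the minimum at the reactant end of the path, with C9-H1 at 1.11 Å (bond order 0.81), H1-N1 at 1.75 Å (0.10), C4-C7 at 2.32 Å (0.12).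

One thing is left, the count of stages. The blind forecast that the path would run in one stage holds: along the path the bonds change in one stage.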